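`CC(=O)c1ccc([C:8](=O)[O:7]/[CH:6]=[CH:1]\[C:5](C)=[O:2])cc1>>CC(=O)c1ccc([C:8](=O)[O:2]/[C:5](C)=[CH:1]\[CH:6]=[O:7])cc1`

`CC(C)(C)[C:8](=O)[O:7]/[CH:6]=[CH:1]\[C:5](C)=[O:2]>>CC(C)(C)[C:8](=O)[O:2]/[C:5](C)=[CH:1]\[CH:6]=[O:7]`

As drawn, from left to right, either reaction is a 1,5-shift of an acyl group between the two oxygens of an enol ester of a 1,3-dicarbonyl compound.

The single change between the two structures is the group on C8: a para-substituted benzene ring in the 4-acetylphenyl member, a quaternary carbon bearing three methyl groups in the tert-butyl member. This group is bonded directly to C8, an atom that gains one bond and loses another. The ring of the 4-acetylphenyl member carries its acetyl group para to the ring carbon bonded to C8, and the bonds of that acetyl group are drawn alike on both sides of the reaction.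

The rest of each reactant is the same. C8 is a carbonyl carbon, joined through O7 to C6, which bears one hydrogen. C6 is double-bonded to C1, also bearing one hydrogen, and C1 is joined to the ketone carbon C5, which carries a methyl group and the carbonyl oxygen O2.

In both reactions O2-C8 forms and O7-C8 breaks, so the acyl group passes from O7 to O2. Along the chain between these oxygens, C5-C1 rises to a double bond and C6-O7 rises to a double bond, while O2-C5 drops to a single bond and C1-C6 drops to a single bond.

Each product is an enol ester in which O2 links the acyl carbon C8 to C5, the carbon bearing the methyl group. C6, with its one hydrogen and O7, is now an aldehyde carbon.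

Either member's barrier starts from the reactant at its lowest located minimum; both media use one set of geometries, optimised in the gas phase; the numbers compared are electronic energies at B3LYP-D3(BJ)/def2-SVP; at 1.0 kcal/mol or less a gap counts as too close to call.

In the gas phase one finds a barrier of 18.9 kcal/mol for the 4-acetylphenyl member and of 13.9 kcal/mol for the tert-butyl member: the tert-butyl member has the lower barrier, by 5.0 kcal/mol.

The 4-acetylphenyl member comes to a barrier of 18.6 kcal/mol in a conductor-like polarizable continuum model of toluene, the tert-butyl member to one of 14.7 kcal/mol; between the two lies a gap of 3.9 kcal/mol, the tert-butyl member being the lower.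

Set against the gas phase, the conductor-like model of toluene moves the 4-acetylphenyl member's barrier by -0.3 kcal/mol and the tert-butyl member's by +0.8 kcal/mol; the gap, the tert-butyl member's barrier less the 4-acetylphenyl member's, goes from -5.0 kcal/mol to -3.9 kcal/mol: a move of 1.1 kcal/mol.

With 311 pairs of 235 reactions of this class counted, a single barrier moves by a median of 0.3 kcal/mol, the gap of a pair by a median of 0.2 kcal/mol, signs left aside; eight of ten gaps stay within 0.5 kcal/mol; of the 175 pairs whose gap is called in the gas phase, the order in the conductor-like model of toluene is the same in 158, the reverse in none and too close to call in 17; the count takes in this pair too.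

Turning to a further pair of the class, carry the gap over from the gas phase to the conductor-like model of toluene unchanged and allow 0.5 kcal/mol, which covers eight cases of ten; a barrier by itself moves by 0.3 kcal/mol in the median, more than a gap (0.2 kcal/mol) but less than twice as far; these numbers are on the change of medium alone, not on how true the continuum model is.

With 1.1 kcal/mol, the move of this pair's gap lies beyond the allowance of 0.5 kcal/mol; and the order stands: the lower barrier is the tert-butyl member's in the gas phase and in the conductor-like model of toluene.

How often such an estimate holds was counted on some computed cases of the class; for further cases it may hold less often.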